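Student: How high is the barrier when carbon dioxide meets this small methoxy ring, and what does the saddle point look like?

Tutor: The forecaster thought at once of carbon dioxide wedging itself between the methoxy oxygen and the ring. Let me put the structures down so that you can see what it was looking at. The reactants are `C[O:7][C:5]1=[N:3][CH:6]1C` and `O=[C:1]=[O:4]`, and the single product is `C[O:7][C:1](=O)[O:4][CH:6](C)[C:5]#[N:3]`. In the ring reactant, C5, N3 and C6 make a ring of three atoms, O7 carries a methyl group and sits on C5, and C6 carries a methyl group as well. Comparing the drawings, C1-O7 forms and C6-O4 forms, while C6-N3 breaks and O7-C5 breaks. The reacting atoms make a ring of six at the saddle point.

Now the reasoning toward the guesses. The forecaster reasoned that carbon dioxide is a poor electrophile and that the methoxy oxygen is a weak nucleophile. It reasoned further that four bond changes in one six-membered arrangement would demand distortion of both reactants, with not much charge stabilisation to be expected in the gas phase. From these points the forecaster concluded that the barrier should be high. On geometry, the forecaster expected C1-O7 to be partly made at the saddle point. It expected O7-C5 to be stretched beyond an ordinary single bond but not severed. The forecaster judged that bond making and bond breaking would each stand near the middle of their change, so it expected a central transition state.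

Next, the geometry from the calculation. The saddle point shows C1-O7 at 1.80 Å and C6-O4 at 2.06 Å and C6-N3 at 2.30 Å and O7-C5 at 1.59 Å at the transition state. To go beyond distances we need a convention: by bond order is meant the Wiberg bond order in the IAO basis, by charge the IAO charge, at B3LYP-D3(BJ)/def2-SVP on the data set's geometries. The two bonds at the methoxy oxygen come with a bond order of 0.41 for C1-O7 at the transition state and a bond order of 0.61 for O7-C5. The two bonds at C6 come with a bond order of 0.27 for C6-O4 and a bond order of 0.31 for C6-N3. On how far each of the bonds at O7 has changed: C1-O7 has made 39% of its change in bond order, and O7-C5 has made 47% of its change in bond order. For the ring bond, C6-N3 has made 68% of its change in bond order, and C6-N3 is further along than C6-O4 at the transition state. Over the whole set, on average the four forming and breaking bonds stand at 46% of their change in bond order at the transition state.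

Now your question about height. A word on the convention: barriers are counted from the separate reactants, each as the data set optimised it on its own; unless something else is named they are given in electronic energy, in the gas phase, at B3LYP-D3/TZVP. The RGD1 data set gives the energies, at B3LYP-D3/TZVP; ours, on the set's geometries, are the bond orders and charges, at B3LYP-D3(BJ)/def2-SVP; the set assigned the saddle point to this reaction with a trained classifier, and it reports no path followed from it at a DFT level. The calculation gives a 46.2 kcal/mol barrier in electronic energy at B3LYP-D3/TZVP in the gas phase (above the separate reactants, each as the data set optimised it on its own). For the balance between the two sides it gives a reaction energy in electronic energy at B3LYP-D3/TZVP in the gas phase (between the molecules of the two sides, each as the data set optimised it on its own) that comes to -25.6 kcal/mol. For the way back it gives a 71.7 kcal/mol reverse barrier in electronic energy at B3LYP-D3/TZVP in the gas phase (above the product as the data set optimised it on its own).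

That leaves the comparison, item by item. On the barrier: the blind forecast of 38.0 kcal/mol for the barrier in electronic energy at B3LYP-D3/TZVP in the gas phase (above the separate reactants, each as the data set optimised it on its own) lies 8.2 kcal/mol under the calculated value. On the new bond at the methoxy oxygen: the blind forecast of 1.90 Å for C1-O7 at the transition state is 0.10 Å longer than the calculated value and counts as a hit. On the bond from that oxygen to the ring: the forecast of 1.72 Å for O7-C5 is 0.13 Å longer than the calculated value and counts as a hit. On the position of the saddle point: the blind forecast that the transition state would be central holds: this is a central transition state. A second calculation, at the more reliable ωB97M-V/def2-TZVP//B3LYP-D3(BJ)/def2-SVP and with each molecule at its lowest located minimum, gives this step a forward barrier of 54.2 kcal/mol.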